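Notes to self on what "the barrier" means for this cycloaddition, `CC(=O)[N-:1][N+:3](C)=[CH2:5].O=[N+]([O-])[CH:7]=[CH2:9]>>CC(=O)[N:1]1[N:3](C)[CH2:5][CH2:9][C@H:7]1[N+](=O)[O-]`.

Start with the drawing. In `CC(=O)[N-:1][N+:3](C)=[CH2:5]` the atoms N1, N3 and C5 sit in a row. N1 carries the formal negative charge and an acetyl group. N3 carries the formal positive charge and a methyl group. C5 is an unsubstituted methylene end. In `O=[N+]([O-])[CH:7]=[CH2:9]` the nitro group sits on C7, and C9 is the other methylene end. C5-C9 forms and N1-C7 forms. The product `CC(=O)N1[C@H]([N+](=O)[O-])CCN1C` has a five-membered ring with two neighbouring nitrogens. The shape of the transition state is endo.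

What would one expect without a computer? The forecaster reasoned that the acetyl group spreads out the negative charge on N1, and it reasoned that this should make the first partner somewhat sluggish. The forecaster judged the nitro group to be a very strong activator of the alkene, so the climb should stay low. For the reaction energy, the forecaster argued that two pi bonds would be traded for two sigma bonds in an unstressed ring. It thought that the charge-separated partner would give up some stabilisation of its own, yet it still expected a strong release of energy.

Bookkeeping before any energy: what follows is electronic energy at ωB97M-V/def2-TZVP on geometries from B3LYP-D3(BJ)/def2-SVP in the gas phase wherever nothing else is named, with each barrier counted from the separated molecules. At the saddle point the calculation finds a 3.8 kcal/mol barrier in electronic energy above the separated molecules at ωB97M-V/def2-TZVP//B3LYP-D3(BJ)/def2-SVP in the gas phase. On that climb, the blind forecast of 10.5 kcal/mol for the barrier in electronic energy above the separated molecules at ωB97M-V/def2-TZVP//B3LYP-D3(BJ)/def2-SVP in the gas phase was 6.7 kcal/mol too high. For the overall change from the two partners to the ring the result is a reaction energy of -52.5 kcal/mol in electronic energy between the separate, relaxed molecules of the two sides at ωB97M-V/def2-TZVP//B3LYP-D3(BJ)/def2-SVP in the gas phase. The blind forecast of -37.0 kcal/mol for the reaction energy in electronic energy between the separate, relaxed molecules of the two sides at ωB97M-V/def2-TZVP//B3LYP-D3(BJ)/def2-SVP in the gas phase was 15.5 kcal/mol too high.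

Now the same saddle point, quoted in other kinds of energy. Adding vibrations at their lowest level, going from electronic energy to electronic energy with zero-point energy at B3LYP-D3(BJ)/def2-SVP in the gas phase raises the barrier, counted from the separated molecules, by 1.7 kcal/mol. That leaves a 5.5 kcal/mol barrier in electronic energy with zero-point energy above the separated molecules at ωB97M-V/def2-TZVP//B3LYP-D3(BJ)/def2-SVP in the gas phase. With the thermal terms the same climb comes out as a 4.9 kcal/mol barrier in enthalpy above the separated molecules at ωB97M-V/def2-TZVP//B3LYP-D3(BJ)/def2-SVP in the gas phase. The next kind is the one to watch: going from electronic energy to free energy (harmonic, 1 atm) at B3LYP-D3(BJ)/def2-SVP in the gas phase raises the barrier, counted from the separated molecules, by 15.0 kcal/mol. The corresponding value is an 18.8 kcal/mol barrier in free energy (harmonic, 1 atm) above the separated molecules at ωB97M-V/def2-TZVP//B3LYP-D3(BJ)/def2-SVP in the gas phase.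

Reminder on the low modes after Grimme: every vibration gets an entropy between that of a harmonic oscillator and that of a free rotor, sliding toward the rotor as the vibration gets softer, while zero-point energy and enthalpy stay harmonic. Treated this way, the saddle point stands at a 19.2 kcal/mol barrier in free energy (low modes after Grimme, 1 atm) above the separated molecules at ωB97M-V/def2-TZVP//B3LYP-D3(BJ)/def2-SVP in the gas phase.

Last item is the standard state. With harmonic modes the calculation has a 16.9 kcal/mol barrier in free energy (harmonic, 1 M) above the separated molecules at ωB97M-V/def2-TZVP//B3LYP-D3(BJ)/def2-SVP in the gas phase. Combining both changes, the number I will quote is a 17.3 kcal/mol barrier in free energy (low modes after Grimme, 1 M) above the separated molecules at ωB97M-V/def2-TZVP//B3LYP-D3(BJ)/def2-SVP in the gas phase.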